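`CC[C:1]1=[CH:8][O:4][C:5]1(C)C>>CC[C:1]([CH:8]=[O:4])=[C:5](C)C` `COC(=O)c1ccc([C:1]2=[CH:8][O:4][C:5]2(C)C)cc1>>COC(=O)c1ccc([C:1]([CH:8]=[O:4])=[C:5](C)C)cc1`

Read from left to right, both reactions drawn here are of one class: each is a four-electron ring opening of a 2H-oxete.

The ethyl member and the 4-(methoxycarbonyl)phenyl member share the same ring and the same two methyl groups on it. Each starting material is a four-membered ring of three carbons and one oxygen, with one double bond in the ring. Going round the ring, C1 is double-bonded to C8, C8 carries a hydrogen and is bonded to O4, O4 is bonded to C5, and C5 carries the two methyl groups and is bonded to C1.

In both reactions one bond breaks, O4-C5, and the ring opens. As drawn, O4-C8 rises to a double bond, C8-C1 drops to a single bond, and C1-C5 rises to a double bond.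

The one group that is changed sits directly on C1. In the ethyl member it is a plain two-carbon chain. In the 4-(methoxycarbonyl)phenyl member it is a benzene ring attached through one of its carbons, with a methyl ester on the opposite carbon of that ring. C1 is therefore a reacting atom that keeps all its neighbours, and it stands next to C5, the carbon whose bond to O4 breaks.

The products are open-chain unsaturated aldehydes. C8 is the aldehyde carbon with O4 as its oxygen, and it hangs on C1. The changed group stays on C1, and C5 still carries its two methyl groups.

Either member's barrier starts from the reactant at its lowest located minimum; a gap is called only where it is larger than 1.0 kcal/mol; each structure is optimised at B3LYP-D3(BJ)/def2-SVP, and the harmonic frequencies are computed on it at the same level; the level B3LYP-D3(BJ)/def2-SVP and the gas phase apply to every barrier here; a free energy here means 298.15 K and an ideal gas at 1 atm for every molecule.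

In electronic energy one finds a barrier of 26.1 kcal/mol for the ethyl member and of 24.0 kcal/mol for the 4-(methoxycarbonyl)phenyl member, a gap of 2.1 kcal/mol with the 4-(methoxycarbonyl)phenyl member as the lower.

In free energy the calculation gives 23.7 kcal/mol for the ethyl member and 22.2 kcal/mol for the 4-(methoxycarbonyl)phenyl member, a gap of 1.5 kcal/mol with the 4-(methoxycarbonyl)phenyl member as the lower.

From electronic energy to free energy the ethyl member's barrier moves by -2.4 kcal/mol and the 4-(methoxycarbonyl)phenyl member's by -1.8 kcal/mol; with its sign, as the 4-(methoxycarbonyl)phenyl member's barrier less the ethyl member's, the gap reads -2.1 kcal/mol and then -1.5 kcal/mol: a move of 0.6 kcal/mol.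

Among 368 counted pairs that 264 reactions of the class form, by size, the median move is 1.9 kcal/mol for a barrier and 0.4 kcal/mol for a gap, and eight gaps of ten move by 1.0 kcal/mol or less; counted over the 296 pairs whose gap is called in electronic energy: the same order in free energy in 282, the other order in none, too close to call in 14; this pair is one of those counted.

Where a further pair of the class comes in, the estimate of the gap in free energy is the gap in electronic energy, to within 1.0 kcal/mol in eight cases of ten; against a gap's 0.4 kcal/mol, a barrier's own median move is 1.9 kcal/mol: twice as much or more; these numbers are on the change of the kind of energy alone, not on how true the harmonic treatment is.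

This pair's gap moves by 0.6 kcal/mol, within the allowance of 1.0 kcal/mol; the pair's order holds: the 4-(methoxycarbonyl)phenyl member has the lower barrier in electronic energy and in free energy.

How often such an estimate holds was counted on some computed cases of the class; for further cases it may hold less often.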